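Bonds to break, reading across `Fc1cc(F)cc([C@:5]23[CH:8]=[CH:3][C@H:2]([CH:4]=[CH:6]2)[CH2:1][CH2:11]3)c1>>Fc1cc(F)cc(-[c:5]2[cH:8][cH:3][cH:2][cH:4][cH:6]2)c1.[CH2:1]=[CH2:11]`: C5-C11 and C2-C1, and no pair of atoms that starts apart ends up bonded.

As drawn, from left to right, this step is a retro-Diels-Alder loss of an alkene from a bicyclooctadiene to an arene.

Study note on the left side, which is one molecule, `Fc1cc(F)cc([C@:5]23[CH:8]=[CH:3][C@H:2]([CH:4]=[CH:6]2)[CH2:1][CH2:11]3)c1`. C5 and C2 are the bridgeheads, and three bridges run between them. One goes C5, C8, C3, C2, with its double bond at C8-C3. The second goes C5, C6, C4, C2, with its double bond at C4-C6. The third goes C5, C11, C1, C2 and is saturated, with C11 and C1 both methylene carbons. C5 carries a phenyl ring and no hydrogen; that phenyl ring has two fluorines, each meta to the carbon attached to C5. C2 carries one hydrogen.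

The right side is two molecules. `Fc1cc(F)cc(-[c:5]2[cH:8][cH:3][cH:2][cH:4][cH:6]2)c1` is a biaryl: C5, C8, C3, C2, C4 and C6 now make up the ring with no fluorine on it, and C5 is the carbon joined to the fluorinated ring. `[CH2:1]=[CH2:11]` is ethene, built from C1 and C11, where C1-C11 rises to a double bond. In the new ring, C5-C8, C5-C6, C3-C2 and C2-C4 gain double-bond character. C8-C3 and C4-C6 are drawn double on the left and as arene ring bonds on the right. C2 keeps its hydrogen and now has C3 and C4 as its only carbon neighbours.

The geometries come from B3LYP-D3(BJ)/def2-SVP and stay the same at both levels; all energies are electronic energies in the gas phase; each reaction energy is taken between the separate, relaxed molecules of the two sides.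

This step's reaction energy is -6.9 kcal/mol at B3LYP-D3(BJ)/def2-SVP and -1.5 kcal/mol at ωB97M-V/def2-TZVP: the reaction energy shifts by +5.4 kcal/mol.

For this class (149 counted steps), the shift has its median at +3.6 kcal/mol; +2.4 kcal/mol to +5.3 kcal/mol holds eight of ten; this step, one of those counted, lies over that span.

On a further step of the class, add 3.6 kcal/mol to its reaction energy at B3LYP-D3(BJ)/def2-SVP to estimate the one at ωB97M-V/def2-TZVP; 1.7 kcal/mol is the margin, that span's farthest reach from its median; that margin is on the change of level alone.

For this step the rule yields -6.9 kcal/mol plus 3.6 kcal/mol, that is -3.3 kcal/mol; the calculation at ωB97M-V/def2-TZVP has -1.5 kcal/mol; the two values lie 1.8 kcal/mol apart, outside the margin.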